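Notes to self on this step, as drawn: `C1(O[C@H]2C[C@H](C[C@H]2[C@H]1/[CH:9]=[CH:6]/[C:5](COc1ccc(cc1)Cl)=O)OC(c1ccc(cc1)-c1ccccc1)=O)=O.O(C)C(C[S-:8])=O>>[C@H]12C[C@H](OC(=O)c3ccc(cc3)-c3ccccc3)C[C@@H]2OC(=O)[C@@H]1[C@@H:9](/[CH:6]=[C:5](\COc1ccc(Cl)cc1)[O-])[S:8]CC(OC)=O`

The forecaster reasoned that charge should flow through the C6-C9 double bond onto the oxygen on C5. The forecaster was shown the structures, the bonds that change, the method and the questions, and no number. The forecaster reasoned that ion-dipole contacts should hold the two partners together. It argued that sulfur would give up part of that hold on moving to C9, and that this loss should count toward the barrier. The thiolate was expected to be soft and polarizable. The forecaster thought the neighbouring ester group should temper its charge and make it less reactive than a simple alkyl thiolate. The forecaster argued that the aryloxymethyl group on C5 should help stabilize the developing charge. It also reasoned that the lactone carbonyl and ring oxygen near C9 should lower the acceptor orbital. The forecaster reasoned that the branched ring carbon on C9 and the large bicyclic framework should work against this by restricting the approach. From these effects the forecaster inferred a single figure for the barrier. The forecaster reasoned that a thiolate should be a fairly stable anion and that the new bond to sulfur should be not especially strong. That should give a transition state neither very early nor very late. The forecaster concluded that C9-S8 should be clearly longer than a normal bond at the saddle point.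

Reading the drawing: in the reactants C6 and C9 share a double bond next to the C5 carbonyl, and S8 carries the negative charge. In the product S8 is bonded to C9, C5-C6 is the double bond, and the oxygen on C5 is singly bonded and carries the charge.

The reaction is a conjugate addition of a thiolate to an unsaturated carbonyl compound.

A neural network potential named OrbMol v2 produced both energies and geometries. The potential mimics ωB97M-V/def2-TZVPD. Energies and geometries both carry a correction from a small network taught on like steps at the potential's target DFT level.

Barriers are counted from the two partners' complex, in gas-phase electronic energy.

First question, how high: the computation gives a barrier that comes to 2.4 kcal/mol. The blind guess of 7.0 kcal/mol for the barrier lay 4.6 kcal/mol too high. The barrier starts from a single arrangement and conformer of the partners, and a lower one is not ruled out.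

For the step as a whole, the numbers come to a reaction energy of -5.6 kcal/mol between the two end minima.

Now the bonds. Charges and Wiberg bond orders were computed with GFN2-xTB.

The computed structure has C9-S8 with a bond order of 0.30 in the transition state, C6-C9 with a bond order of 1.58 and C5-C6 with a bond order of 1.19.

For the geometry of the new bond, the calculation shows a C9-S8 length of 1.90 Å in the path's last minimum. Beside it stands a C9-S8 distance of 2.61 Å at the transition state. The forecast of 2.40 Å for C9-S8 lay 0.21 Å too short. In one direction, forward or back, the barrier is near the error of the method. The saddle point lies below the separated partners.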